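A: The bonds to make and break come straight from `C/[N:4]=[C:3](\CC#N)[O:9][c:8]1ccccc1>>C[N:4]([C:3](CC#N)=[O:9])[c:8]1ccccc1`: C8-N4 forms and C8-O9 breaks.

B: C3 keeps both its neighbours, N4 and O9. Does anything change there?

A: Yes, in the bond orders. O9-C3 rises to a double bond and C3-N4 drops to a single bond. The reactant has its double bond between C3 and N4; the product has it between C3 and O9.

B: So C8 changes partner. What does it carry along?

A: The whole phenyl ring. C8 is the ring carbon that holds O9 in the reactant and N4 in the product, and the ring is drawn the same on both sides.

B: How are those two partners related in the reactant?

A: N4 and O9 are both joined to C3, so the ring carbon passes from one neighbour of C3 to the other.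

B: What does the drawing say about the groups around the double bond?

A: N4 bears a methyl group and C3 bears a cyanomethyl group. As drawn, those two stand on the same side of the double bond, so O9 stands across from the methyl group.

B: What part do those two groups take in the reaction?

A: No bond of theirs changes. The methyl group stays on N4, the cyanomethyl group stays on C3, and the cyano group keeps its triple bond.

B: And the product?

A: An amide. N4 holds three carbons, the methyl carbon, C3 and C8, and C3 carries O9 as a carbonyl oxygen. Neither side of the drawing bears a formal charge.

B: So the step takes C8 from O9 to N4. How high is its barrier?

A: Each number in a solvent rests on single points at the gas-phase geometries, in electronic energy at B3LYP-D3(BJ)/def2-SVP, and is set against the gas phase; the barrier is counted from the minimum at the reactant end of the path; up to 0.5 kcal/mol counts as about the same.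

B: The calculation gives this step a barrier of 42.5 kcal/mol in the gas phase.

A: In the conductor-like model acetonitrile lowers the barrier by 1.0 kcal/mol and toluene lowers it by 0.6 kcal/mol.

B: In SMD acetonitrile lowers the barrier by 1.6 kcal/mol and toluene lowers it by 1.3 kcal/mol.

A: The two continuum models part most for toluene: SMD gives a barrier 0.7 kcal/mol lower than the conductor-like model.

B: Charges are IAO charges.

A: The labelled atoms as drawn are N4, the nitrogen bearing the methyl group, C3, the carbon bearing the cyanomethyl group, O9, the oxygen on C3, and C8, the ring carbon of the phenyl group; at them C8-N4 forms, C8-O9 breaks, O9-C3 rises to a double bond and C3-N4 drops to a single bond.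

B: Signs aside, the labelled atoms bear about as much charge at the transition state as at the reactant end of the path: within 0.10 e.

A: In every 100 of the 8,461 steps computed alike whose labelled atoms bear about as much charge, signs aside, at the transition state, within 0.10 e, acetonitrile in the conductor-like model lowers the barrier in 54, raises it in 13 and leaves it about the same in 33: this step belongs to the 54 with the lower barrier; in SMD acetonitrile lowers this step's barrier.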